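Look at the reactant `C[C:6]1([C-:2]=[NH2+:1])[CH:4]=CC1=O` and the product `C[C:6]1=[C:2]([NH2:1])[CH:4]=CC1=O` side by side, with nothing else to go on. The forecaster pictured a shift of the vinylic ring carbon from the quaternary carbon onto the neighbouring carbon that carries the formal negative charge. You can read the bookkeeping off the drawings yourself. C2 hangs outside a four-membered ring, bonded to C6 and to N1. C4 is a ring carbon bonded to C6. In the product C2 has entered the ring, which now counts five atoms. C2-C4 forms, and C6-C4 breaks.

How hard should that be? The forecaster reasoned that the migrating carbon would be partly bonded to both neighbours on the way across. It thought that opening the small ring should help the step along. It argued that the vinyl carbon should migrate readily, since its pi system could carry the partial bonding of the bridged arrangement. The forecaster judged that the conjugated product would lie well below the reactant. The forecaster assumed that donation from the nitrogen lone pair would steady C2, and that this alone would keep a real barrier in place. From all this it expected a climb of limited height.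

And the geometry? The forecaster inferred that a step releasing so much energy should pass its highest point while still looking like the reactant. It expected the breaking bond to be stretched only moderately, and it expected the forming bond to be still long.

Now to the calculation, geometry before energy. You need a reference for the bond that breaks, and the optimised structure has C6-C4 measuring 1.54 Å at the reactant end of the path. At the top of the path you find C6-C4 measuring 1.64 Å at the transition state. On this distance, the forecast of 1.75 Å for C6-C4 came out 0.11 Å too long, which counts as a hit. What about the new bond? The saddle point has C2-C4 measuring 1.80 Å, on its way to C2-C4 measuring 1.50 Å at the product end of the path. The blind forecast of 2.05 Å for C2-C4 at the transition state came out 0.25 Å too long.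

Lengths are one gauge of progress, and bond orders are another. A word on terms: by bond order is meant the Wiberg bond order in the IAO basis, by charge the IAO charge, at B3LYP-D3(BJ)/def2-SVP. By that gauge C2-C4 stands at 54% of its change in bond order at the transition state, while C6-C4 stands at 25% of its change in bond order. The two bonds that only change their order come in as C2-N1 with a bond order of 1.41 and C2-C6 with a bond order of 1.17. Where does that put the saddle point along the path? For the pair, the two forming and breaking bonds have made 39% of their change in bond order on average. As to its position, the blind forecast that the transition state would be early holds: this is an early transition state.

That leaves the energies, and you need the convention before any value: what follows is electronic energy at ωB97M-V/def2-TZVP on geometries from B3LYP-D3(BJ)/def2-SVP in the gas phase wherever nothing else is named, with each barrier counted from the minimum at the reactant end of the path. How far apart do the two ends lie? The step comes with a reaction energy of -55.7 kcal/mol in electronic energy between the minima at the two ends of the path at ωB97M-V/def2-TZVP//B3LYP-D3(BJ)/def2-SVP in the gas phase. How high is the climb? Three functionals were asked: on the geometries optimised at B3LYP-D3(BJ)/def2-SVP, the saddle point's and those of the minima on both sides, the barrier in electronic energy above the minimum at the reactant end of the path in the gas phase comes to 21.4 kcal/mol at B3LYP-D3(BJ)/def2-SVP, 22.5 kcal/mol at M06-2X/def2-TZVP and 25.0 kcal/mol at ωB97M-V/def2-TZVP. Concerning that height, the blind forecast of 12.0 kcal/mol for the barrier in electronic energy above the minimum at the reactant end of the path at ωB97M-V/def2-TZVP//B3LYP-D3(BJ)/def2-SVP in the gas phase came out 13.0 kcal/mol too low.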